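`CCC[C@H:2]1[CH2:3][C:4](C(F)(F)F)=[N:1]1>>CCC/[CH:2]=[N:1]/[C:4](C(F)(F)F)=[CH2:3]`

`CO[C@H:2]1[CH2:3][C:4](C(F)(F)F)=[N:1]1>>CO/[CH:2]=[N:1]/[C:4](C(F)(F)F)=[CH2:3]`

The two reactions drawn here belong to one class: read from left to right, each is a four-electron ring opening of a 1-azetine.

The single change between the two structures is the group on C2: a propyl chain in the propyl member, and a methoxy group, joined through its oxygen, in the methoxy member. That group stands directly on an atom that loses a bond in the reaction. Each reactant is a four-membered ring with one carbon-nitrogen double bond. The ring atoms are N1, C2, C3 and C4. C2 is a stereocentre that bears one hydrogen and is joined to N1 and C3; C3 is a methylene carbon between C2 and C4; C4 carries a trifluoromethyl group and the double bond to N1. In both reactions the ring opens by the break of C3-C2, and no bond forms between atoms that were apart. The remaining ring bonds change their order: C3-C4 rises to a double bond, N1-C2 rises to a double bond, and C4-N1 drops to a single bond. Each product is an open chain with its atoms in the sequence C3, C4, N1, C2. Its methylene end, C3, is double-bonded to C4, which keeps the trifluoromethyl group, and its other end, C2, bears one hydrogen and the varied group.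

The kind of energy and the medium stay the same throughout: electronic energy, in the gas phase; the geometries come from B3LYP-D3(BJ)/def2-SVP for both levels; two barriers that lie 1.0 kcal/mol or less apart count as too close to call; for either member a barrier is the height above the reactant at its lowest located minimum.

At B3LYP-D3(BJ)/def2-SVP the barrier is 32.0 kcal/mol for the propyl member and 21.5 kcal/mol for the methoxy member, a gap of 10.5 kcal/mol with the methoxy member as the lower.

At B3LYP-D3(BJ)/def2-TZVP the calculation gives 30.9 kcal/mol for the propyl member and 21.2 kcal/mol for the methoxy member: the methoxy member has the lower barrier, by 9.7 kcal/mol.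

From B3LYP-D3(BJ)/def2-SVP to B3LYP-D3(BJ)/def2-TZVP the propyl member's barrier moves by -1.1 kcal/mol and the methoxy member's by -0.3 kcal/mol; the gap between the two, counted as the methoxy member's barrier less the propyl member's, changes from -10.5 kcal/mol to -9.7 kcal/mol, by 0.8 kcal/mol.

Across 399 counted pairs of 336 reactions in this class, a gap moves by 0.3 kcal/mol in the median where a barrier moves by 1.3 kcal/mol (sizes alone), and by 1.0 kcal/mol or less in eight pairs of ten; the order that is called at B3LYP-D3(BJ)/def2-SVP, in 266 pairs, stands at B3LYP-D3(BJ)/def2-TZVP in 243, is turned round in none and is too close to call in 23; the count takes in this pair too.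

Turning to a further pair of the class, the gap at B3LYP-D3(BJ)/def2-TZVP is estimated as the gap at B3LYP-D3(BJ)/def2-SVP, plus or minus 1.0 kcal/mol in eight cases of ten; a single barrier is another matter: its median move, 1.3 kcal/mol, is at least twice the gap's, 0.3 kcal/mol; these numbers are on the change of level alone, not on how true either level is.

For this pair the gap's move is 0.8 kcal/mol: within the 1.0 kcal/mol that covers eight cases of ten; the order of the two holds, with the methoxy member the lower at B3LYP-D3(BJ)/def2-SVP as at B3LYP-D3(BJ)/def2-TZVP.

How often such an estimate holds was counted on some computed cases of the class; for further cases it may hold less often.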